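Notes to self, ring opening with two possible alkenes. Both paths leave from the same kind of starting structure, a four-membered ring: `C[Si](C)(C)[C@@H:3]1[C:2](=O)[CH:7]=[C:8]1Cl`. Reading it atom by atom, the ring runs C3, C2, C7, C8 and back to C3. C2 is the carbonyl carbon, C3 carries the trimethylsilyl group and one hydrogen, C7 carries one hydrogen, and C8 carries the chlorine. C7 and C8 share the ring's double bond.

The bond that breaks is C2-C3, and with it the ring is gone. The four carbons stay connected as a chain, in the order C3, C8, C7, C2, with the oxygen still on C2. Redrawing the chain, C8-C3 rises to a double bond, C2-C7 rises to a double bond, and C7-C8 drops to a single bond. C2 ends up in a ketene unit, and the silyl group and the chlorine stay on their own carbons.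

The bond changes are the same on both paths. What differs is the geometry of the new alkene. The paths go by that name. The E-alkene path is `C[Si](C)(C)[C@@H:3]1[C:2](=O)[CH:7]=[C:8]1Cl>>C[Si](C)(C)/[CH:3]=[C:8](/Cl)[CH:7]=[C:2]=O`, with the trimethylsilyl group and the chlorine on opposite sides of C8-C3. The Z-alkene path is `C[Si](C)(C)[C@H:3]1[C:2](=O)[CH:7]=[C:8]1Cl>>C[Si](C)(C)/[CH:3]=[C:8](\Cl)[CH:7]=[C:2]=O`, with those two groups on the same side. The two starting rings are drawn as mirror images, but either enantiomer can take either path.

Open questions, to work through in order. Where along the path does each saddle point stand? How far has C2-C3 stretched on each path at its transition state? How high is each barrier, and what gap separates them? How do the two products compare in energy?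

Start with the transition states, with C2-C3 the bond to watch. The bond orders are of Wiberg's kind, in the IAO basis, at B3LYP-D3(BJ)/def2-SVP. On the position of each saddle point along its path, the transition state is central in both paths. For the breaking bond itself, the two paths are about the same in the C2-C3 distance and the share of its change in bond order that C2-C3 has made, all at the transition state.

Now the energies. What follows is electronic energy at ωB97M-V/def2-TZVP on geometries from B3LYP-D3(BJ)/def2-SVP in the gas phase, with each barrier counted from the reactant at its lowest located minimum, wherever nothing else is named. Both paths start from the ring and both barriers belong side by side, in one sentence. From the Z-alkene path to the E-alkene path the barrier in electronic energy above the reactant at its lowest located minimum at ωB97M-V/def2-TZVP//B3LYP-D3(BJ)/def2-SVP in the gas phase goes down by 3.5 kcal/mol, from 26.3 kcal/mol to 22.8 kcal/mol. That gives the verdict for this pair: the E-alkene path is favoured over the Z-alkene path, of the paths computed.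

Next, the far end of each path, the two ring-opened products. The reaction energy in electronic energy between the reactant and the product, each at its lowest located minimum at ωB97M-V/def2-TZVP//B3LYP-D3(BJ)/def2-SVP in the gas phase on the Z-alkene path, -1.7 kcal/mol, and that on the E-alkene path, -0.9 kcal/mol, are about the same.

Last, a second pair of barrier numbers to keep beside the first pair, from the method behind the geometries. The barrier in electronic energy above the reactant at its lowest located minimum at B3LYP-D3(BJ)/def2-SVP in the gas phase on the Z-alkene path, 22.6 kcal/mol, is higher than that on the E-alkene path, 20.4 kcal/mol.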